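`C/[N:1]=[N+:8](\C)[N-:2]C(=O)C(F)(F)F.COC[C:3]#[CH:9]>>COC[C:3]1=[CH:9][N:2](C(=O)C(F)(F)F)[N:8](C)[N:1]1C`

`C/[N:1]=[N+:8](\C)[N-:2]C(=O)C(F)(F)F.c1coc([C:3]#[CH:9])n1>>C[N:1]1[N:8](C)[N:2](C(=O)C(F)(F)F)[CH:9]=[C:3]1c1ncco1`

Read from left to right, both reactions drawn here are of one class: each is a 1,3-dipolar cycloaddition of an azimine to an alkyne.

Only the group on C3 differs. The methoxymethyl member has a methylene carbon bonded to C3, then an oxygen, then a methyl. The oxazol-2-yl member has a five-membered ring with one oxygen and one nitrogen, bonded to C3 through the ring carbon between those two atoms.

The azimine is the same molecule in both members: a chain of three nitrogens, N1, N8 and N2. N1 carries a methyl and is double-bonded to N8. N8 carries a methyl and the formal plus charge. N2 carries the formal minus charge and a trifluoroacetyl group. The alkyne is terminal in both members: C3 is triple-bonded to C9, and C9 carries a hydrogen.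

Two bonds form, the same two in both members: N1-C3 and N2-C9. No bond is drawn as breaking. N1-N8 drops to a single bond, and C3-C9 drops to a double bond. The changed group therefore sits directly on a reacting atom: C3, the carbon bonded to N1 in the product.

Each product is a neutral five-membered ring made of C3, C9, N2, N8 and N1. It has methyl groups on N1 and N8, the trifluoroacetyl group on N2, a hydrogen on C9 and the member's own group on C3.

For either member a barrier is the height above the separated molecules; gaps of 1.0 kcal/mol or less are left uncalled; the kind of energy and the medium stay the same throughout: electronic energy, in the gas phase; no structure is optimised anew for either level: the geometries are those of B3LYP-D3(BJ)/def2-SVP.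

For the methoxymethyl member the barrier at B3LYP-D3(BJ)/def2-SVP is 4.3 kcal/mol, for the oxazol-2-yl member it is 3.2 kcal/mol: the two lie 1.1 kcal/mol apart, and the oxazol-2-yl member has the lower barrier.

The methoxymethyl member's barrier stands at 11.1 kcal/mol and the oxazol-2-yl member's at 9.6 kcal/mol at ωB97M-V/def2-TZVP: the two lie 1.5 kcal/mol apart, and the oxazol-2-yl member has the lower barrier.

With the change of level the methoxymethyl member's barrier moves by +6.8 kcal/mol and the oxazol-2-yl member's by +6.4 kcal/mol; the gap between the two, counted as the oxazol-2-yl member's barrier less the methoxymethyl member's, changes from -1.1 kcal/mol to -1.5 kcal/mol, by 0.4 kcal/mol.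

For the 354 pairs counted in this class, which 297 reactions make up, the sizes of the moves have these medians: 6.0 kcal/mol for a barrier, 0.5 kcal/mol for a gap; for eight of ten gaps the move is 1.6 kcal/mol or less; where the gap is called at B3LYP-D3(BJ)/def2-SVP, in 213 pairs, the order holds at ωB97M-V/def2-TZVP in 187, turns in 1 and is too close to call in 25; this pair is one of those counted.

Where a further pair of the class comes in, what the gap is at B3LYP-D3(BJ)/def2-SVP serves as the estimate at ωB97M-V/def2-TZVP, and eight of ten stay within 1.6 kcal/mol of that; a single barrier is another matter: its median move, 6.0 kcal/mol, is at least twice the gap's, 0.5 kcal/mol; what is counted is what the change of level does to a pair's gap, not the error of either level.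

This pair's own move of the gap, 0.4 kcal/mol, lies within the 1.6 kcal/mol that covers eight cases of ten; and the order stands: the lower barrier is the oxazol-2-yl member's at B3LYP-D3(BJ)/def2-SVP and at ωB97M-V/def2-TZVP.

How often such an estimate holds was counted on some computed cases of the class; for further cases it may hold less often.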